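`N[C:8](=O)[O:6][CH:3]=O`

C8 carries an amino group and a carbonyl oxygen, C3 carries a carbonyl oxygen and H3, and O6 bridges the two carbons: `N[C:8](=O)[O:6][CH:3]=O>>N[CH:8]=O.O=[C:3]=[O:6]`. The steps of one class all share one pattern of changing bonds between the same elements; in this step a carbon-hydrogen bond forms, a carbon-hydrogen bond breaks, a carbon-oxygen bond breaks and a carbon-oxygen single bond becomes a double bond; the members are steps that start from one molecule, taken from two public data sets and computed anew. In the steps of one class the same bonds change and the same ones share an atom; the members have at most 9 non-hydrogen atoms.

The reactant is a mixed anhydride of carbamic and formic acid: a carbamoyl carbon, C8, and a formyl carbon, C3, share the bridging oxygen O6. H3 is the formyl hydrogen, and the two remaining hydrogens sit on the nitrogen of the amino group. One molecule comes apart into two. H3 moves across from C3 to C8: the C3-H3 bond breaks and the C8-H3 bond forms. The C8-O6 bond breaks, which severs the anhydride link, and the C3-O6 bond rises to a double bond. At the saddle point C8, O6, C3 and H3 form a ring of four atoms. The products are formamide, `N[CH:8]=O`, where C8 now bears the former H3, and carbon dioxide, `O=[C:3]=[O:6]`, where C3 now bears two double bonds to oxygen.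

The geometries come from B3LYP-D3(BJ)/def2-SVP; the barriers, electronic energies in the gas phase, count from the minimum at the reactant end of the path. This step's barrier is 61.8 kcal/mol at B3LYP-D3(BJ)/def2-SVP and 66.2 kcal/mol at ωB97M-V/def2-TZVP: it moves by +4.4 kcal/mol. That move has a median of +2.5 kcal/mol in its class (64 steps computed alike) and runs from +1.3 kcal/mol to +4.9 kcal/mol in eight of ten: this step lies inside that span. The barrier at ωB97M-V/def2-TZVP of a next step computed alike is estimated by its barrier at B3LYP-D3(BJ)/def2-SVP with the class's median added, give or take 2.4 kcal/mol: in the class itself that held for eight of ten or more of the steps. Two distances for this step: 4.4 kcal/mol between its barriers at B3LYP-D3(BJ)/def2-SVP and at ωB97M-V/def2-TZVP as they stand, 1.9 kcal/mol once the median is added (64.3 kcal/mol): the latter is within the allowance. This step is one of the 64 steps counted.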